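Start with what the drawing shows. The reactant `[H]/N=[C:2](\[CH:5]=[CH:6]/C)[N:7](C)O` has a central carbon, C2, that carries three things: an imine nitrogen with one hydrogen, the alkene carbon C5, and the nitrogen N7. N7 bears a methyl group and a hydroxyl group. C5 is doubly bonded to C6, and C6 carries a methyl group.

Which bond has to be made? In the product `[H]/N=[C:2]1\[CH-:5][C@@H:6](C)[N@@+:7]1(C)O` N7 is joined to C6, so N7-C6 forms and a ring of four atoms closes: C2, C5, C6 and N7. No bond is broken in exchange. As drawn, N7 ends up with four substituents and a formal positive charge, and C5 carries a formal negative charge. C5-C6 drops to a single bond.

What would one expect from these structures alone? The forecaster reasoned that closing a small ring out of a conjugated chain should be costly. It reasoned that separating charge with no surrounding medium to help would add to the cost. The forecaster thought that the hydroxyl group on N7 would make this nitrogen a poorer nucleophile. In the forecaster's view the only relief would come from spreading the negative charge at C5 toward the neighbouring imine. The forecaster judged that these factors should give a high barrier. The forecaster assumed that the product would lie well above the reactant, so the transition state should look like the product. Only one bond is made, and the forecaster expected a single pass over one transition state with no resting place on the way.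

Two conventions are needed for following the path. On energies: unless something else is named, an energy here is an electronic energy at B3LYP-D3(BJ)/def2-SVP in the gas phase, and a barrier is counted from the minimum at the reactant end of the path. On bonding: bond orders are Wiberg bond orders in the IAO basis.

Where do N7 and C6 stand near the start of the stretch? The calculation gives a point there: 6% into the stretch of the path in which the bonds change, the electronic energy at B3LYP-D3(BJ)/def2-SVP in the gas phase stands at 32.7 kcal/mol above the minimum at the reactant end of the path; N7-C6 is 2.35 Å long (bond order 0.08).

Next to look at is the top of the path and its place. According to the calculation, the transition state lies at 60% of the stretch of the path in which the bonds change. On the position: the blind forecast that the transition state would be late does not hold: judged by how far the bond changes have come, the transition state is central.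

How high is that top? The calculation gives a barrier of 53.2 kcal/mol in electronic energy above the minimum at the reactant end of the path at B3LYP-D3(BJ)/def2-SVP in the gas phase. A single-point energy on the same geometry gives a barrier of 53.2 kcal/mol in electronic energy above the minimum at the reactant end of the path at ωB97M-V/def2-TZVP//B3LYP-D3(BJ)/def2-SVP in the gas phase. On the height: the blind forecast of 40.0 kcal/mol for the barrier in electronic energy above the minimum at the reactant end of the path at B3LYP-D3(BJ)/def2-SVP in the gas phase came out 13.2 kcal/mol too low.

What remains is the product end, where the ring has closed and the thing to look at is again the distance between N7 and C6. The calculation gives this end point: 100% into the stretch of the path in which the bonds change, the electronic energy at B3LYP-D3(BJ)/def2-SVP in the gas phase stands at 42.4 kcal/mol above the minimum at the reactant end of the path; N7-C6 is 1.63 Å long (bond order 0.83).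

Does anything interrupt the way between these points? On the shape of the path: the blind forecast that the path would run in one stage holds: the path runs in one stage.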